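Look at the groups on the reacting atoms as drawn in `N#[C:5][C:1](=O)[N:3](N)[C:6]#N>>N#[C:5][C:6]#N.N[N:3]=[C:1]=O`: C1 carries a cyano group through C5, N3 carries another through C6, and C1 and N3 are bonded to each other. The steps of one class all share one pattern of changing bonds between the same elements; in this step a carbon-carbon bond forms, a carbon-carbon bond breaks, a carbon-nitrogen bond breaks and a carbon-nitrogen single bond becomes a double bond; the members are steps that start from one molecule, taken from two public data sets and computed anew. For the class it counts which bonds change and which of them share an atom, nothing else in the molecule; no member has more than 10 non-hydrogen atoms. What is the reactant, then? You have one open-chain molecule, `N#[C:5][C:1](=O)[N:3](N)[C:6]#N`, with no partner beside it. C1 is a carbonyl carbon, and its oxygen sits on it by a double bond. N3 has three single bonds, and the third of them goes to an amino group. Now read along the chain from one cyano carbon to the other: C5, C1, N3, C6. You see that C5 and C6 share no bond in the reactant. Which bonds change? C1-C5 breaks, and N3-C6 breaks. C6-C5 is the new bond, and it joins the two cyano carbons. N3-C1 rises to a double bond. What do the reacting atoms look like at the saddle point? There C1, N3, C6 and C5 form a ring of four atoms. And what do you find at the product end? Two molecules: `N#CC#N`, which is two cyano groups bonded directly, and `N[N:3]=[C:1]=O`, in which C1 now bears two double bonds, one to N3 and one to oxygen. In this class one molecule passes through the saddle point; its barriers here are measured from the minimum at the reactant end of the path, at B3LYP-D3(BJ)/def2-SVP, on that level's own geometries and harmonic frequencies, the gas ideal at 1 atm, 298.15 K. A Gibbs free energy of activation adds to the electronic barrier the changes in zero-point energy, thermal enthalpy and, times minus the temperature, entropy. This step has an electronic barrier of 65.1 kcal/mol; in free energy it stands at 62.9 kcal/mol: a correction of -2.2 kcal/mol. In the 151 steps counted for this class the median correction is -3.0 kcal/mol, four in five from -4.1 kcal/mol to -1.5 kcal/mol; this step's correction lies inside that range. A margin of 1.5 kcal/mol around the electronic barrier less 3.0 kcal/mol took in at least four in five of these steps: keep it for a further step. Applied here the rule yields 62.1 kcal/mol, the calculation 62.9 kcal/mol; that leaves 0.8 kcal/mol, which is inside the margin.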